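`O=[C:4]1[CH:8]=[C:1](c2ccccc2)[C@H:2]1Cl`

What can be trusted before any calculation is what the drawing says, so that comes first. The reactant holds a four-membered ring. C4 carries the carbonyl oxygen. C2, bonded to C4, carries the chlorine and one hydrogen. C1, bonded to C2, carries the phenyl group. C8 bears one hydrogen, stands between C1 and C4 and is double-bonded to C1. With its labels, the step is drawn as `O=[C:4]1[CH:8]=[C:1](c2ccccc2)[C@H:2]1Cl>>O=[C:4]=[CH:8]/[C:1](c1ccccc1)=[CH:2]/Cl`. As drawn, from left to right, this step is an electrocyclic ring opening of a cyclobutenone to a vinylketene.

What exactly has to change? C4-C2 breaks. C1-C2 rises to a double bond. C8-C1 drops to a single bond. C4-C8 rises to a double bond. No new bond forms between atoms that were apart. On the right of the arrow, the chlorine is still on C2, the phenyl group is still on C1, and C4 stands between the oxygen and C8 in the ketene unit. That much is bookkeeping. A drawing gives no height for the climb, no place for the saddle point and no count of stages.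

What might one expect from the structures alone? The forecaster reasoned that the carbonyl group would lend ketene character to the breaking bond and make the opening easier. It thought that the sigma bond would still have to stretch before any conjugation paid back the cost. The forecaster assumed that an outward-turning chlorine and the conjugating phenyl group would both help. It judged the barrier by weighing the generic cost of the opening against these two aids. The forecaster also argued that the reaction should be close to thermoneutral. On that balance the transition state should sit roughly midway. The forecaster pictured a single concerted motion through one transition state, with stretching and rotation at the ring ends running together.

Those are three claims, and each needs a number before it deserves any trust. The terms have to be fixed beforehand. The level is B3LYP-D3(BJ)/def2-SVP in the gas phase and the energies are given in electronic energy, unless something else is named; a barrier is counted from the minimum at the reactant end of the path. The bond orders are of Wiberg's kind, in the IAO basis and the charges are IAO charges.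

The breaking bond is the one to watch, and two things must be known at each point: how the atoms stand and what the energy is. Near the start of the stretch, how long is that bond and how strong? At 1% of the stretch of the path in which the bonds change the electronic energy at B3LYP-D3(BJ)/def2-SVP in the gas phase is 7.6 kcal/mol above the minimum at the reactant end of the path, with C4-C2 at 1.63 Å (bond order 0.85).

Next comes the saddle point. Where along the stretch does it stand? The transition state lies at 64% of the stretch of the path in which the bonds change.

A position leaves the height open, and the height is the next thing to ask for. The climb comes out as a barrier of 23.4 kcal/mol in electronic energy above the minimum at the reactant end of the path at B3LYP-D3(BJ)/def2-SVP in the gas phase. Beside it stands a barrier of 26.3 kcal/mol in electronic energy above the minimum at the reactant end of the path at ωB97M-V/def2-TZVP//B3LYP-D3(BJ)/def2-SVP in the gas phase. On the height, the blind forecast of 26.0 kcal/mol for the barrier in electronic energy above the minimum at the reactant end of the path at B3LYP-D3(BJ)/def2-SVP in the gas phase was 2.6 kcal/mol too high.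

Now the position, which needs a measure of progress. At what point of the stretch is the breaking bond midway through its change? C4-C2 is half changed at 59% of the stretch of the path in which the bonds change. The blind forecast that the transition state would be central holds: judged by how far the bond changes have come, the transition state is central.

How many stages does the path take? The forecast that the path would run in one stage holds: the path has a single stage.

One more look at the breaking bond is owed, past the saddle point. How long is it there, how much bond order remains, and what energy is still held? At 75% of the stretch of the path in which the bonds change the electronic energy at B3LYP-D3(BJ)/def2-SVP in the gas phase is 21.8 kcal/mol above the minimum at the reactant end of the path, with C4-C2 at 2.23 Å (bond order 0.25). At 75% of that stretch the path is not yet at its end: the energy there lies 18.6 kcal/mol above the minimum at the product end of the path. The calculation gives a 3.2 kcal/mol reaction energy in electronic energy between the minima at the two ends of the path at B3LYP-D3(BJ)/def2-SVP in the gas phase.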